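Question: for the rearrangement `c1ccc(O/[CH:9]=[CH:2]/[CH2:1][O:8][C:7]#[N:4])cc1>>c1ccc(O[C@H:9]([N:4]=[C:7]=[O:8])[CH:2]=[CH2:1])cc1`, where along the path does the transition state lie, how high is it, and in what sequence do the two sigma bonds change?

Start from the structures as drawn. In the reactant `[N:4]#[C:7][O:8][CH2:1]/[CH:2]=[CH:9]/Oc1ccccc1` a cyanate group hangs on the methylene carbon C1 through its oxygen O8. C1 is joined to the alkene carbon C2, and C2 is double-bonded to C9. C9 carries a phenoxy group. The cyano nitrogen N4 is the free end of the cyanate group. In the product `[CH2:1]=[CH:2][C@@H:9]([N:4]=[C:7]=[O:8])Oc1ccccc1` the nitrogen N4 sits on C9, which still carries the phenoxy group, and C1 has become a terminal methylene end. Read bond by bond: N4-C9 forms. O8-C1 breaks. C1-C2 rises to a double bond, while C2-C9 drops to a single bond. Within the migrating group, C7-O8 rises to a double bond, and the triple bond between N4 and C7 is drawn as a double bond in the product. At the transition state the reacting atoms form a ring of six atoms.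

What would one expect from these structures alone? The forecaster reasoned that a six-membered cyclic arrangement could carry all the changes through a single saddle. The forecaster argued that the phenoxy oxygen on C9 should stabilise positive charge spread over C1, C2 and C9 as O8-C1 stretches, and that the leaving cyanate fragment could carry the negative charge. It reasoned that the cleavage of O8-C1 would therefore come before the closure of N4-C9. The forecaster judged the reaction to be exothermic and expected a transition state roughly midway along the path. The forecaster thought that the parent rearrangement should already be easy, and it expected the substituent to bring the barrier down further.

Now follow the path. Two conventions come in here: bond orders are Wiberg bond orders in the IAO basis, and the level is B3LYP-D3(BJ)/def2-SVP in the gas phase and the energies are given in electronic energy, unless something else is named; a barrier is counted from the minimum at the reactant end of the path.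

At the reactant end, look at how the carbon-oxygen bond to be cleaved and the nitrogen-carbon contact stand: at 1% of the stretch of the path in which the bonds change the electronic energy at B3LYP-D3(BJ)/def2-SVP in the gas phase is 3.7 kcal/mol above the minimum at the reactant end of the path, with N4-C9 at 2.88 Å (bond order 0.02), O8-C1 at 1.57 Å (0.74).

Where is the top? In the calculation, the transition state lies at 30% of the stretch of the path in which the bonds change. The climb comes out as a 9.0 kcal/mol barrier in electronic energy above the minimum at the reactant end of the path at B3LYP-D3(BJ)/def2-SVP in the gas phase. Single-point energies on the same geometries yield a 13.2 kcal/mol barrier in electronic energy above the minimum at the reactant end of the path at ωB97M-V/def2-TZVP//B3LYP-D3(BJ)/def2-SVP in the gas phase. As to the height, the blind forecast of 20.0 kcal/mol for the barrier in electronic energy above the minimum at the reactant end of the path at B3LYP-D3(BJ)/def2-SVP in the gas phase came out 11.0 kcal/mol too high. Regarding the place of the saddle: the blind forecast that the transition state would be central does not hold: judged by how far the bond changes have come, the transition state is early.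

Next, the sequence of the two sigma bonds. Their midpoints are located separately: O8-C1 is half changed at 21% of the stretch of the path in which the bonds change, and N4-C9 is half changed at 70% of that stretch. The blind forecast that O8-C1 would change before N4-C9 along the path holds: along the path N4-C9 lags behind O8-C1. For the profile as a whole, the forecast that the path would run in one stage holds: the path runs in one stage.

Finally, look at the same two distances at the product end, where nitrogen sits on C9: at 99% of the stretch of the path in which the bonds change the electronic energy at B3LYP-D3(BJ)/def2-SVP in the gas phase is 15.9 kcal/mol below the minimum at the reactant end of the path, with N4-C9 at 1.52 Å (bond order 0.87), O8-C1 at 2.90 Å (0.01).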